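The forecaster saw the two drawn structures, the list of bonds that change, the method and the medium, and no number of the calculation. The reactant is `C[NH:4][CH2:5][N:8](C)[OH:7]` and the product is `C[NH:4][N:8](C)[CH2:5][OH:7]`. In the reactant the methylene carbon C5 is bonded to the amine nitrogen N4 and to N8, and N8 carries a methyl group and the hydroxyl oxygen O7. In the product N8 is bonded to N4 and to C5, and C5 carries the hydroxyl group. The bond between C5 and N8 stands in both drawings. Four bonds differ between the two drawings. N8-N4 forms and C5-O7 forms. C5-N4 breaks and N8-O7 breaks. The four reacting atoms N4, C5, O7 and N8 make up a ring of four atoms at the transition state.

The forecaster reasoned that an exchange of two single bonds in a four-membered ring would be electronically disfavoured, since orbital overlap in so small a ring should be poor. The forecaster argued that no pi system would be at hand to steady the delocalised arrangement, so the barrier should be high. Two things were expected to keep it from being higher. The forecaster thought that the nitrogen lone pairs could support some cationic character at the carbon as its bond to N4 weakens. The forecaster judged that the nitrogen-oxygen bond should be weak, although it thought the hydroxyl oxygen a poor leaving partner. On the look of the transition state, the forecaster reasoned that the strong new carbon-oxygen bond would roughly make up for the weak new nitrogen-nitrogen bond. The forecaster concluded that the step should be close to thermoneutral, so the transition state should be central, with all four ring bonds partial. The forming N8-N4 contact was expected to be stretched beyond a normal single bond. The breaking N8-O7 bond was expected to be elongated but still substantially intact.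

The geometry of the saddle point comes next. The calculation gives lengths of 1.71 Å for N8-N4 and 2.16 Å for C5-O7 and 1.60 Å for C5-N4 and 2.30 Å for N8-O7 at the transition state. For what these distances amount to in bonding terms, by bond order is meant the Wiberg bond order in the IAO basis, by charge the IAO charge, at B3LYP-D3(BJ)/def2-SVP on the data set's geometries. The two forming bonds are set side by side: the bond order of C5-O7 at the transition state, 0.20, is smaller than that of N8-N4, 0.65. For the two breaking bonds, the bond order of C5-N4 at the transition state, 0.71, is larger than that of N8-O7, 0.21. Expressed as shares of each bond's own change, N8-O7 stands at 82% of its change in bond order at the transition state, and N8-N4 stands at 66% of its change in bond order. For the two bonds at the carbon, C5-N4 stands at 31% of its change in bond order, and C5-O7 stands at 19% of its change in bond order. Over the whole ring, on average the four forming and breaking bonds stand at 50% of their change in bond order. The charges describe the departing hydroxyl group and its two neighbours: the calculation gives a charge of -0.88 e on O7, beside a charge of -0.10 e on N8 and a charge of 0.04 e on C5.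

The question of height needs a convention: what follows is electronic energy at B3LYP-D3/TZVP in the gas phase wherever nothing else is named, with each barrier counted from the reactant as the data set optimised it on its own. The RGD1 data set reports no path followed from this saddle point at a DFT level; it assigned the saddle point to this reaction with a trained classifier; the energies, at B3LYP-D3/TZVP, are the set's own, and the bond orders and charges are ours, at B3LYP-D3(BJ)/def2-SVP on the set's geometries. The calculation gives a barrier in electronic energy at B3LYP-D3/TZVP in the gas phase (above the reactant as the data set optimised it on its own) that comes to 72.4 kcal/mol. The balance between the two sides is a reaction energy in electronic energy at B3LYP-D3/TZVP in the gas phase (between the molecules of the two sides, each as the data set optimised it on its own) that comes to -12.3 kcal/mol. At this level the step is further downhill than the forecaster's guess of close to thermoneutral. For the back reaction the calculation gives a reverse barrier of 84.7 kcal/mol in electronic energy at B3LYP-D3/TZVP in the gas phase (above the product as the data set optimised it on its own).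

The verdicts are taken item by item. On the barrier: the blind forecast of 48.0 kcal/mol for the barrier in electronic energy at B3LYP-D3/TZVP in the gas phase (above the reactant as the data set optimised it on its own) lies 24.4 kcal/mol under the calculated value. On the forming nitrogen-nitrogen contact: the blind forecast of 1.95 Å for N8-N4 at the transition state is 0.24 Å longer than the calculated value. On the breaking nitrogen-oxygen bond: the forecast of 1.75 Å for N8-O7 is 0.55 Å shorter than the calculated value. On the position of the saddle point: the blind forecast that the transition state would be central holds: this is a central transition state.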